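The reactant `[CH2:7]=[CH:8][CH2:6][S:1][C:5](=[CH2:3])CC` is a sulfide in which S1 joins two carbon chains. On one side stands C5, which carries an ethyl group and a double bond to the methylene end C3. On the other side stands the methylene C6, bonded to C8, and C8 holds a double bond to the terminal methylene C7. The ethyl group is the one substituent on the reacting atoms: it stands on C5, inside the reacting array, and neither C3 nor C7 carries any group besides hydrogen.

Both paths run the same reaction, `CC[C:5]([S:1][CH2:6][CH:8]=[CH2:7])=[CH2:3]>>CC[C:5](=[S:1])[CH2:3][CH2:7][CH:8]=[CH2:6]`, and both end in the thioketone `[CH2:6]=[CH:8][CH2:7][CH2:3][C:5](=[S:1])CC`. Reading the two sides against each other, C3-C7 forms and S1-C6 breaks. C5-S1 rises to a double bond and C6-C8 rises to a double bond, while C3-C5 drops to a single bond and C8-C7 drops to a single bond. At the transition state the atoms S1, C5, C3, C7, C8 and C6 form a ring of six atoms. The list of bonds gives no means of telling the paths apart; they go by the shape of that ring, boat on one and chair on the other.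

The forecaster pictured a chair that would keep the two fragments staggered. The forecaster expected that a boat would press the termini and the central atoms into eclipsed contact. The forecaster argued that the long carbon-sulfur bonds would loosen the ring and compress the difference between the two shapes. No terminal substituent should penalise the chair or favour the boat. The forecaster expected that the chair transition state would lie lower, by a clear gap that the sulfur would reduce.

Unless something else is named, an energy here is an electronic energy at ωB97M-V/def2-TZVP on geometries from B3LYP-D3(BJ)/def2-SVP in the gas phase, and a barrier is counted from the reactant at its lowest located minimum. Now the ordering of the two shapes. The blind forecast that the chair path would have the lower barrier holds: the barrier in electronic energy above the reactant at its lowest located minimum at ωB97M-V/def2-TZVP//B3LYP-D3(BJ)/def2-SVP in the gas phase on the boat path, 31.3 kcal/mol, is higher than that on the chair path, 26.0 kcal/mol. The size of the separation is next: the blind forecast of 3.5 kcal/mol for the gap by which the chair path would lie below the other, both barriers taken in electronic energy above the reactant at its lowest located minimum at ωB97M-V/def2-TZVP//B3LYP-D3(BJ)/def2-SVP in the gas phase, came out 1.8 kcal/mol too small, which counts as a hit. In the calculation, the barrier in electronic energy above the reactant at its lowest located minimum at ωB97M-V/def2-TZVP//B3LYP-D3(BJ)/def2-SVP in the gas phase of the boat path lies 5.3 kcal/mol above that of the chair path, and the chair path is favoured over the boat path, of the paths computed. A second pair of barriers stands beside these: the barrier in electronic energy above the reactant at its lowest located minimum at B3LYP-D3(BJ)/def2-SVP in the gas phase on the chair path, 19.3 kcal/mol, is lower than that on the boat path, 23.4 kcal/mol. The product is common to both paths, and the reaction energy in electronic energy between the separate, relaxed molecules of the two sides at ωB97M-V/def2-TZVP//B3LYP-D3(BJ)/def2-SVP in the gas phase on the chair path, -4.1 kcal/mol, and that on the boat path, -4.3 kcal/mol, are about the same.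

What separates the two saddle points, given that the bonds that change are identical? Take the boat path: its optimised structure has 2.21 Å for C3-C7 and 2.44 Å for S1-C6 at the boat transition state. The chair path has 2.14 Å for C3-C7 and 2.35 Å for S1-C6 at the chair transition state.

How far have these bonds changed? Bond orders are Wiberg bond orders in the IAO basis, at B3LYP-D3(BJ)/def2-SVP. For the forming bond, the share of its change in bond order that C3-C7 has made at the chair transition state, 43%, and that at the boat transition state, 39%, are about the same. For the breaking bond, the share of its change in bond order that S1-C6 has made at the chair transition state, 53%, is smaller than that at the boat transition state, 59%. Within the boat structure, S1-C6 is further along than C3-C7 at the boat transition state. Along the path itself, the transition state is central in both paths.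

Does the barrier go with the C3-C7 distance at the transition state?

In this pair the lower barrier in electronic energy above the reactant at its lowest located minimum at ωB97M-V/def2-TZVP//B3LYP-D3(BJ)/def2-SVP in the gas phase goes with the shorter C3-C7 distance at the transition state.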